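`[N-:7]=[N+:1]=[O:2].CCC[C:6]1=[CH:4]CCCC1`

This case concerns four alkenes of one ring type, and the structures already say where they differ. Each is a cyclohexene whose double bond joins C4 to C6. C4 bears a hydrogen, while C6 bears the group that varies. The propyl member is drawn as `[N-:7]=[N+:1]=[O:2].CCC[C:6]1=[CH:4]CCCC1>>CCC[C@:6]12CCCC[C@H:4]1[N:7]=[N:1][O:2]2`. Every member starts from the same `[N-:7]=[N+:1]=[O:2]`. O2-C6 and N7-C4 are the two new bonds, the C6-C4 double bond drops to a single bond, and O2-N1 drops to a single bond as well. In every member the reacting atoms form a ring of five atoms at the transition state.

The four groups fall into three kinds as drawn. Propyl, in `CCC[C:6]1=[CH:4]CCCC1`, and ethyl, in `CC[C:6]1=[CH:4]CCCC1`, are plain carbon chains on C6. In acetoxymethyl, `CC(=O)OC[C:6]1=[CH:4]CCCC1`, a methylene links C6 to the oxygen of an ester. In ethoxycarbonyl, `CCOC(=O)[C:6]1=[CH:4]CCCC1`, the ester carbonyl carbon is bonded directly to C6, at the reacting double bond.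

The forecaster reasoned that attack of N7 at C4 would shift electron density toward C6, and it thought that whatever stabilised that charge should lower the barrier. The forecaster expected that the carbonyl on C6 would accept that density, and it judged that the ethoxycarbonyl member would have the lowest barrier. The acetoxymethyl group was thought to act only through a weak inductive pull across its methylene, and the forecaster judged that it would sit in the middle. The forecaster argued that the alkyl groups would do nothing useful for this attack, and it judged that ethyl and propyl would stand highest. The forecaster expected that propyl would stand marginally above ethyl because its longer chain should be slightly more donating.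

The setting, unless another is named: electronic energy, ωB97M-V/def2-TZVP//B3LYP-D3(BJ)/def2-SVP, the gas phase, with a barrier measured from the separated molecules. The barriers are the obvious place to begin. The blind forecast that the barriers would rise in the order the ethoxycarbonyl member, the acetoxymethyl member, the ethyl member and the propyl member does not hold: in rising order of the barrier in electronic energy above the separated molecules at ωB97M-V/def2-TZVP//B3LYP-D3(BJ)/def2-SVP in the gas phase: the propyl member, 28.6 kcal/mol, and the ethyl member, 28.7 kcal/mol, and the acetoxymethyl member, 29.1 kcal/mol, about the same; the ethoxycarbonyl member, 30.5 kcal/mol. The four barriers span a range of 1.9 kcal/mol between the lowest and the highest value of the barrier in electronic energy above the separated molecules at ωB97M-V/def2-TZVP//B3LYP-D3(BJ)/def2-SVP in the gas phase in the series. Beside it stands a range of 2.1 kcal/mol between the lowest and the highest value of the barrier in electronic energy above the separated molecules at B3LYP-D3(BJ)/def2-SVP in the gas phase in the series.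

Which other quantity goes with these barriers? Take the reaction energy. In rising order of the reaction energy in electronic energy between the separate, relaxed molecules of the two sides at ωB97M-V/def2-TZVP//B3LYP-D3(BJ)/def2-SVP in the gas phase: the ethyl member, -13.7 kcal/mol, and the propyl member, -13.5 kcal/mol, about the same; the acetoxymethyl member, -12.3 kcal/mol; the ethoxycarbonyl member, -7.9 kcal/mol.

The transition state itself offers several further quantities. Here by bond order is meant the Wiberg bond order in the IAO basis, by charge the IAO charge, at B3LYP-D3(BJ)/def2-SVP. The transition state is central in all four members. The two forming bonds have made 40% of their change in bond order on average at the transition state of the propyl member, and the two forming bonds have made 40% of their change in bond order on average at the transition state of the ethyl member. The two forming bonds have made 40% of their change in bond order on average at the transition state of the acetoxymethyl member, while the two forming bonds have made 42% of their change in bond order on average at the transition state of the ethoxycarbonyl member.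

Turn then to the length of the new bond N7-C4. In rising order of the length of N7-C4 at the transition state: the ethoxycarbonyl member, 1.92 Å; the acetoxymethyl member, 2.00 Å, and the ethyl member, 2.01 Å, and the propyl member, 2.01 Å, about the same.

Now the charge on C4. The calculation places -0.13 e on C4 at the transition state of the propyl member and -0.13 e on C4 at the transition state of the ethyl member. Beside these stand -0.12 e on C4 at the transition state of the acetoxymethyl member and -0.10 e on C4 at the transition state of the ethoxycarbonyl member.

How evenly do the two new bonds change? In rising order of the synchronicity at the transition state: the ethoxycarbonyl member, 0.77; the acetoxymethyl member, 0.83, and the ethyl member, 0.84, and the propyl member, 0.84, about the same. A fact particular to the ethoxycarbonyl member concerns this pair of bonds: N7-C4 is further along than O2-C6 at the transition state of the ethoxycarbonyl member.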